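Student: Take `C/[N:9]=[C:2](\O)[CH2:6][N:1]=O>>C[N:9]([N:1]=O)[C:2](O)=[CH2:6]`: which bonds change, and how far does the barrier of this step depend on the kind of calculation?

Tutor: The bond to make is N1-N9, and the bond to break is C6-N1. The class of this step gathers steps that start from one molecule, drawn from a public data set and recomputed alike, in each of which, as here, a nitrogen-nitrogen bond forms, a carbon-nitrogen bond breaks, a carbon-carbon single bond becomes a double bond and a carbon-nitrogen double bond becomes a single bond. In the steps of one class the same bonds change and the same ones share an atom; the members have at most 9 non-hydrogen atoms.

Let us read the drawing atom by atom. The reactant is an open-chain molecule with seven non-hydrogen atoms. N9 carries a methyl group and a double bond to C2. C2 bears a hydroxyl group and is joined by a single bond to the methylene carbon C6. C6 holds two hydrogens and the nitroso group, attached through N1, and N1 carries a doubly bonded oxygen. At the saddle point the reacting atoms N1, N9, C2 and C6 form a ring of four atoms. C6-C2 rises to a double bond, and C2-N9 drops to a single bond. The product is also open-chain, and its new N1-N9 bond gives N9 the nitroso group beside its methyl group, while C2 bears the hydroxyl group and a double bond to C6, now a terminal methylene carbon.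

On geometries from B3LYP-D3(BJ)/def2-SVP throughout: electronic energies in the gas phase, with barriers from the minimum at the reactant end of the path. Between M06-2X/def2-TZVP and ωB97M-V/def2-TZVP this step's barrier moves by -1.1 kcal/mol: from 38.5 kcal/mol to 37.4 kcal/mol. In its class, 67 steps computed alike, the same change comes to -1.4 kcal/mol in the median and to between -2.2 kcal/mol and -0.8 kcal/mol in eight of ten: this step lies inside that span. The barrier at M06-2X/def2-TZVP with the class's median added came within 0.8 kcal/mol of the barrier at ωB97M-V/def2-TZVP in eight of ten or more of these steps: allow for as much on a next step of the class. This step's own barriers, 38.5 kcal/mol at M06-2X/def2-TZVP and 37.4 kcal/mol at ωB97M-V/def2-TZVP, differ by 1.1 kcal/mol; with the median added the sum reads 37.1 kcal/mol and misses by 0.3 kcal/mol: within the allowance. This step is itself among the 67 steps counted.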